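Notes to self, groups on the reacting atoms as drawn. In `CC(=O)[N-:2]/[N+:5](C)=[N:6]/C` the three-nitrogen chain runs N2, N5, N6: N2 carries an acetyl group and a formal negative charge, N5 in the middle carries a methyl group and a formal positive charge, and N6 at the far end carries a methyl group and is double-bonded to N5. In `CC(C)[C:9]#[CH:4]` the triple bond joins C4, which carries a hydrogen, to C9, which carries an isopropyl group. The whole step as drawn: `CC(=O)[N-:2]/[N+:5](C)=[N:6]/C.CC(C)[C:9]#[CH:4]>>CC(=O)[N:2]1[N:5](C)[N:6](C)[CH:4]=[C:9]1C(C)C`. The step drawn here, read from left to right, is a 1,3-dipolar cycloaddition of an azimine to an alkyne. Two bonds form, N6-C4 and N2-C9: N6, the methyl-bearing end of the chain, bonds to the hydrogen-bearing C4, and N2, the acetyl-bearing end, bonds to the isopropyl-bearing C9. N6-N5 drops to a single bond, and C4-C9 drops to a double bond. The product `CC(=O)[N:2]1[N:5](C)[N:6](C)[CH:4]=[C:9]1C(C)C` is a five-membered ring of N2, N5, N6, C4 and C9, and it carries no formal charges. The zero of every barrier is the separated molecules; all barriers rest on electronic energies from B3LYP-D3(BJ)/def2-SVP; no structure was relaxed in a solvent model: each such model acts on the gas-phase geometries as they are. This step's barrier stands at 7.9 kcal/mol in a conductor-like polarizable continuum model of acetonitrile and at 7.2 kcal/mol in the SMD (solvation model based on density) continuum model of acetonitrile; that makes a shift of -0.7 kcal/mol. Taking the 418 counted steps of the class together, this change of model moves the barrier by -1.0 kcal/mol in the median; -1.5 kcal/mol to -0.5 kcal/mol covers eight of ten steps; this step is one of the counted; it lies within that span. With a further step of the class in view, its barrier in the conductor-like model of acetonitrile less 1.0 kcal/mol stands for the one in the SMD model of acetonitrile, the margin being 0.5 kcal/mol, the farthest that the span runs from its median; what the margin covers is the shift's spread among the counted steps, not a model's error. Worked through for this step, 7.9 kcal/mol less 1.0 kcal/mol equals 6.9 kcal/mol, while the SMD model of acetonitrile gives 7.2 kcal/mol, a distance of 0.3 kcal/mol, inside the margin; with nothing taken off the gap would be 0.7 kcal/mol.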